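`[CH2:8]=[N+:7]=[N-:5].CC(=O)[C:2](C)=[CH2:9]`

Two bonds have to be made here: C8-C2 forms and N5-C9 forms, and none of the drawn bonds breaks outright. In the same step C8-N7 drops to a single bond and C2-C9 drops to a single bond.

One molecule is diazomethane, `[CH2:8]=[N+:7]=[N-:5]`, a chain of three atoms. C8 is a methylene carbon with two hydrogens, N7 is the central nitrogen with a formal positive charge, and N5 is the terminal nitrogen with a formal negative charge. Neither nitrogen carries a substituent, and the molecule has no group beyond its two hydrogens.

The other molecule is the ketone `CC(=O)[C:2](C)=[CH2:9]`, whose double bond joins C2 and C9. C9 is a terminal methylene carbon with two hydrogens and no other group. C2 is the substituted end of the alkene: it bears a methyl group and an acetyl group, and the carbonyl carbon of the acetyl group is bonded directly to C2. The pairing as drawn puts the carbon end of the diazo unit on C2, the substituted carbon, and the nitrogen end on C9, the unsubstituted one.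

The product is `CC(=O)[C@@:2]1(C)[CH2:8][N:7]=[N:5][CH2:9]1`. Its ring runs from C2 through C8, N7, N5 and C9 back to C2, five atoms in all: three carbons and two nitrogens. N7 and N5 are neighbours in the ring, joined by a double bond as drawn, and neither carries a formal charge. C8 and C9 are ring methylene carbons, each with two hydrogens, and each stands between C2 and one of the nitrogens. C2 is now bonded to four carbons. Its methyl group and its acetyl group both stay on it, outside the ring, and the carbonyl of the acetyl group is drawn unchanged.

This reaction's class has a card, which rests on 55 reactions of our own computing; each is, as drawn, a 1,3-dipolar cycloaddition of a diazo compound to an alkene, and has a path that joins its two ends; all of them are computed here along the path that bonds the substituted carbon of the alkene to the carbon end of the dipole, pair a diazo compound with a 1,1-disubstituted alkene, and vary in the group on the diazo carbon and in the second group on the carbon that bears a methyl group. A barrier counts from the separated molecules; all energies are electronic, at ωB97M-V/def2-TZVP//B3LYP-D3(BJ)/def2-SVP in the gas phase. The card's barriers have a median of 18.8 kcal/mol; eight of ten lie between 13.5 kcal/mol and 24.3 kcal/mol. How far such an estimate carries, the members show: left out in turn and given the median of the others, they are missed by 3.3 kcal/mol on the mean; for 47% of them the estimate lies within two kcal/mol. The card's estimate for this reaction, made without it, comes to 19.0 kcal/mol. The calculation gives a barrier of 14.9 kcal/mol. Among the card's barriers this one lies inside the span that holds eight of ten. The estimate missed by 4.1 kcal/mol, too high; that is larger than the card's mean error of 3.3 kcal/mol. At the saddle point, C8-C2 measures 2.23 Å to 2.31 Å in eight of ten of the card's reactions, 2.27 Å by the card's estimate and 2.26 Å in the calculation; N5-C9 measures 2.04 Å to 2.27 Å in eight of ten of the card's reactions, 2.12 Å by the card's estimate and 2.18 Å in the calculation. By how far its bonds have changed, this is an early transition state.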